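Two bonds have to be made and two broken in `[BH3-:8][NH3+:1].Cc1ccc(/[CH:3]=[N:9]/C)cc1>>[BH2:8][NH2:1].Cc1ccc([CH2:3][NH:9]C)cc1`: H1-N9 and H8-C3 form, H1-N1 and B8-H8 break. The left side holds two molecules. One is ammonia borane, `[BH3-:8][NH3+:1]`, with boron B8 and nitrogen N1 joined by a single bond, three hydrogens on each of them, a formal negative charge on B8 and a formal positive charge on N1. Of those six hydrogens, two are named here after the atoms they start on: H8 on B8 and H1 on N1. The other molecule is the imine `C/[N:9]=[CH:3]/c1ccc(C)cc1`, in which C3 and N9 are joined by a double bond. C3 bears one hydrogen and a benzene ring, and N9 bears a methyl group. The six-membered ring carries a further methyl group at the position para to C3.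

Now follow the labels across the arrow. H8 leaves boron and ends on C3, and H1 leaves N1 and ends on N9. C3-N9 drops to a single bond, which turns the imine into the secondary amine `C[NH:9][CH2:3]c1ccc(C)cc1`. In that amine C3 is a methylene group between the ring and N9, and N9 bears the former H1 and its methyl group. The boron partner gives up one hydrogen from each of B8 and N1 and comes out as `[BH2:8][NH2:1]`, with two hydrogens on each of those atoms and the formal charges gone. B8-N1 is drawn as a single bond on both sides of the arrow. Both hydrogens thus cross from one partner to the other: the carbon end of the double bond takes the hydrogen from boron, and the nitrogen end takes the hydrogen from nitrogen. The ring, the two methyl groups and the other four hydrogens on B8 and N1 appear unchanged on the right of the arrow.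

No structure was relaxed in a solvent: each number there rests on single points at the gas-phase geometries and is set against the gas phase; energies are electronic, at B3LYP-D3(BJ)/def2-SVP, the barrier counted from the complex of the two partners; 0.5 kcal/mol or less counts as about the same. The saddle point of this step lies between the two partners on the left of the arrow and the two products on the right. The calculation gives the step a barrier of 19.8 kcal/mol in the gas phase. For acetonitrile, the conductor-like model raises the barrier by 4.4 kcal/mol; SMD raises it by 5.0 kcal/mol. For toluene, the conductor-like model raises the barrier by 2.5 kcal/mol; SMD raises it by 2.9 kcal/mol. Acetonitrile leaves the barrier 1.9 kcal/mol above where toluene leaves it, both in the conductor-like model. Charges are IAO charges. The named atoms are boron B8, nitrogen N1, the hydrogens H1 and H8, carbon C3 and nitrogen N9, and at them H1-N1 and B8-H8 break, H1-N9 and H8-C3 form, and C3-N9 drops to a single bond. At the transition state the named atoms bear about as much charge, signs aside, as at the reactant end of the path. Take 100 steps computed alike whose named atoms bear about as much charge, signs aside, at the transition state: acetonitrile in the conductor-like model lowers the barrier in 55 of them, leaves it about the same in 33 and raises it in 12; this step is among the 12 with the higher barrier; in SMD acetonitrile raises this step's barrier.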